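At the reactant end of the path I have two separate molecules in hand, the azide `N#Cc1cccc(N=[N+]=[N-])c1` and the alkyne `C#CCC(F)F`. With atom labels, the step I want is `N#Cc1cccc([N:2]=[N+:9]=[N-:1])c1.FC(F)C[C:5]#[CH:8]>>N#Cc1cccc(-[n:2]2[n:9][n:1][c:5](CC(F)F)[cH:8]2)c1`.

As drawn, from left to right, this step is a 1,3-dipolar cycloaddition of an azide to an alkyne.

The azide is a chain of three nitrogens, N2, N9 and N1, and N2 carries the benzene ring, with the cyano group meta to it. The alkyne is terminal: C8 carries the hydrogen, and C5 carries the side chain, a methylene joined to a difluoromethyl group. Reading across the arrow, two bonds must form, N2-C8 and N1-C5. No bond is drawn as breaking. C8-C5 is a triple bond on the left of the arrow and a ring bond on the right, and N9-N1 is a ring bond on the right as well. The product carries a five-membered ring of three nitrogens and two carbons, with the aryl group on one nitrogen and the side chain on one carbon, while the other carbon keeps its hydrogen. The cyano group and the fluorines are untouched in the drawing.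

As a bench chemist, I want to follow the two new bonds along the path, using numbers from the calculation. Two conventions hold for everything below. The setting, unless another is named: electronic energy, B3LYP-D3(BJ)/def2-SVP, the gas phase, with a barrier measured from the complex of the two partners. Bond orders are Wiberg bond orders in the IAO basis.

The atoms to watch on the way up are N2 and C8, and N1 and C5: 25% into the stretch of the path in which the bonds change, the electronic energy at B3LYP-D3(BJ)/def2-SVP in the gas phase stands at 18.7 kcal/mol above the complex of the two partners; N2-C8 is 2.26 Å long (bond order 0.21), N1-C5 is 2.23 Å long (0.23).

Where does the transition state lie? The transition state comes at 31% of the stretch of the path in which the bonds change.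

And how far have the two new bonds come there, going by their bond orders? Early or late is judged here by the bond orders: on average the two forming bonds have come 22% of their way at the transition state (early under 40%, late over 60%), which makes it early; the place on the way, in per cent of the stretch, is a second measure.

How high is that pass? In the calculation, the path has a 19.1 kcal/mol barrier at B3LYP-D3(BJ)/def2-SVP in the gas phase, in electronic energy, above the complex of the two partners. Beside it stands a 23.6 kcal/mol barrier at ωB97M-V/def2-TZVP//B3LYP-D3(BJ)/def2-SVP in the gas phase, in electronic energy, above the complex of the two partners.

Along the path the bonds change in one stage.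

For the next look I stay with the same two pairs of atoms, N2 and C8, and N1 and C5: 76% into the stretch of the path in which the bonds change, the electronic energy at B3LYP-D3(BJ)/def2-SVP in the gas phase stands at 17.1 kcal/mol below the complex of the two partners; N2-C8 is 1.77 Å long (bond order 0.87), N1-C5 is 1.56 Å long (1.01).

The path goes on beyond the point at 76% of that stretch: the energy there is still 50.2 kcal/mol above the minimum at the product end of the path. The whole step has a -67.3 kcal/mol reaction energy at B3LYP-D3(BJ)/def2-SVP in the gas phase, in electronic energy, between the minima at the two ends of the path.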